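The ring of atoms in which the bonds change belongs to this reaction: `[CH2:5]=[CH2:3].[H]/N=[C:4]1/NC(=O)[CH:9]1[OH:7]>>[H]/N=[C:4](/NC(=O)[CH:9]=[O:7])[CH2:3][CH3:5]`.

A carbon-carbon bond forms, a carbon-hydrogen bond forms, a carbon-carbon bond breaks, a hydrogen-oxygen bond breaks, a carbon-oxygen single bond becomes a double bond and a carbon-carbon double bond becomes a single bond: this step and the other members of its class, steps that start from two molecules, taken from a public data set and computed anew, share this pattern of bonds. For the class it counts which bonds change and which of them share an atom, nothing else in the molecules; no member has more than 10 non-hydrogen atoms.

Which molecules meet? One is ethene, whose double bond joins the methylene carbons C3 and C5. The other is a four-membered ring made of C4, a nitrogen bearing hydrogen, a carbonyl carbon and C9.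

What sits at the reacting atoms of that ring? C4 bears an exocyclic imine group, whose nitrogen carries a hydrogen, and it is bonded to the ring nitrogen. C9 bears one hydrogen and the hydroxyl group of O7 and H7, and it is bonded to the carbonyl carbon.

Which atoms make up the ring of the reacting atoms? At the saddle point, C3, C4, C9, O7, H7 and C5 form a ring of six atoms.

Which bonds change along that ring? O7-H7 breaks and C5-H7 forms. C4-C9 breaks and the four-membered ring opens, while C3-C4 forms. C9-O7 rises to a double bond, and C3-C5 drops to a single bond.

What is new in the product? It is an open chain. C4 now bears an ethyl group, whose methyl end C5 holds the former H7, and C9 is now an aldehyde carbon.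

One level throughout, B3LYP-D3(BJ)/def2-SVP, geometries and harmonic frequencies included; 298.15 K, ideal gases at 1 atm each; in this class two molecules meet at the saddle point; each barrier is taken from the separated molecules. To reach a free energy of activation the electronic barrier is corrected for zero-point energy, for thermal enthalpy and, through minus the temperature times its change, for entropy. In electronic energy the barrier is 47.7 kcal/mol, in free energy 55.9 kcal/mol: this step's correction comes to +8.2 kcal/mol. Two molecules become one unit at the saddle point, so free motion turns into vibration: the entropy term alone comes to +11.6 kcal/mol. Four in five of 67 counted steps of the class show a correction from +7.6 kcal/mol to +10.8 kcal/mol, median +9.3 kcal/mol; this step's correction lies inside that range. With only the electronic barrier of a further step in hand: add 9.3 kcal/mol, keep 1.7 kcal/mol as margin; at least four of five counted steps lay inside. 47.7 kcal/mol plus 9.3 kcal/mol makes 57.0 kcal/mol; computed: 55.9 kcal/mol; the gap, 1.1 kcal/mol, lies inside the margin. This step's electronic barrier is better taken from ωB97M-V/def2-TZVP, which on the same geometries gives 59.8 kcal/mol.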